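What barrier does this step have in two kinds of calculation, and what do I allow for on a next step of its kind?

Start with the drawing, `COC(=O)Cc1ccc[n:3]c1.[CH2:2]1[O:5][O:8]1>>COC(=O)Cc1ccc[n+:3]([O-:5])c1.[CH2:2]=[O:8]`. On the left, N3 is the ring nitrogen of a pyridine; it bears no substituent, and each of its two ring neighbours is a carbon bearing one hydrogen. One of those neighbours is bonded to the ring carbon that carries the side chain, a methylene group joined to a methyl ester. Its partner is a three-membered ring of C2, O5 and O8, with C2 a methylene carbon bearing two hydrogens. As drawn, from left to right, this step is an oxidation of a pyridine at nitrogen to its N-oxide by a dioxirane. O5 is the atom that changes partners: N3-O5 forms, while O5-O8 and O5-C2 both break. The three-membered ring opens with that, and O8-C2 rises to a double bond. The new bond joins N3, now with a formal positive charge, to O5, now with a formal negative charge and no other bond, and C2 and O8 leave as formaldehyde, `C=O`.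

On geometries from B3LYP-D3(BJ)/def2-SVP throughout: electronic energies in the gas phase, with barriers from the separated molecules. This step's barrier is 9.4 kcal/mol at B3LYP-D3(BJ)/def2-SVP and 20.1 kcal/mol at ωB97M-V/def2-TZVP: it moves by +10.7 kcal/mol. Computed alike, 33 steps of its class show a median move of +11.1 kcal/mol; eight of ten moves range from +10.6 kcal/mol to +11.9 kcal/mol: this step lies inside that span. The class's median added to the barrier at B3LYP-D3(BJ)/def2-SVP estimates the barrier at ωB97M-V/def2-TZVP for a next step computed alike, 0.8 kcal/mol being the allowance: among the steps counted the allowance covered eight of ten or more. By themselves this step's two barriers differ by 10.7 kcal/mol; after the median is added the sum, 20.5 kcal/mol, stands 0.4 kcal/mol away, within the allowance. This step belongs to the 33 steps counted.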